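`N#C[C:3]1=[C:7](C#N)[C@@H:10]2[CH2:2][CH2:4][C@H:6]1[CH:1]=[C:11]2c1ccc(F)cc1`

What sits on the reacting atoms here? You have two cyano groups, one on C3 and one on C7, and a para-fluorophenyl group on C11, as you can see in the reaction as drawn: `N#C[C:3]1=[C:7](C#N)[C@@H:10]2[CH2:2][CH2:4][C@H:6]1[CH:1]=[C:11]2c1ccc(F)cc1>>N#C[c:3]1[c:7](C#N)[cH:10][c:11](-c2ccc(F)cc2)[cH:1][cH:6]1.[CH2:2]=[CH2:4]`. The step drawn here, read from left to right, is a retro-Diels-Alder loss of an alkene from a bicyclooctadiene to an arene.

Now read the reactant piece by piece. Which atoms are the bridgeheads? They are C6 and C10, each carrying one hydrogen, and three bridges of two carbons each run between them. One bridge is C3 and C7, joined by a double bond, with a cyano group on each carbon; C3 is bonded to C6, and C7 to C10. Another bridge is C1 and C11, also joined by a double bond: C1 carries a hydrogen and is bonded to C6, while C11 carries the aryl group and is bonded to C10. The remaining bridge is C2 and C4, two methylene groups, with C2 bonded to C10 and C4 bonded to C6.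

Which bonds change? Two single bonds break, C10-C2 and C6-C4. That releases the methylene bridge as ethene: C4-C2 rises to a double bond, and each of its carbons keeps two hydrogens. And what remains on the other side? C10-C7, C10-C11, C3-C6 and C6-C1 gain double-bond character, while C7-C3 and C1-C11, the two double bonds of the reactant, give up theirs. The new ring in the product is a benzene ring of six carbons, C3, C7, C10, C11, C1 and C6: the cyano groups stand on the neighbours C3 and C7, the aryl group stands on C11, para to C3, and C10, C1 and C6 bear one hydrogen each.

Both barriers count from the reactant at its lowest located minimum, at B3LYP-D3(BJ)/def2-SVP in the gas phase, with geometries and harmonic frequencies of that level; in this class one molecule passes through the saddle point. Vibrations keep half a quantum each even at absolute zero: the zero-point energy; its change on the way to the saddle point goes into the barrier. The barrier goes from 30.9 kcal/mol in electronic energy to 27.9 kcal/mol with zero-point energy: by -3.0 kcal/mol. 113 reactions of the class are counted: their median correction is -2.7 kcal/mol, and four of five run from -3.0 kcal/mol to -2.5 kcal/mol. What to try on a further reaction of the class: take off 2.7 kcal/mol, allow a margin of 0.3 kcal/mol; at least four cases in five stayed inside that. Here: 30.9 kcal/mol less 2.7 kcal/mol leaves 28.2 kcal/mol, against 27.9 kcal/mol computed: 0.3 kcal/mol apart, inside the margin.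

How often such an estimate holds was counted on some computed cases of the class; for further cases it may hold less often.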